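Look at what is drawn around the reacting atoms, and take the ethyl member as your example: `CC/[N:7]=[C:1](\C)[O:4][C:5](C)=O>>CC[N:7]([C:1](C)=[O:4])[C:5](C)=O`. C1 carries a methyl group and stands between O4 and N7, with a double bond to N7. O4 carries the acetyl group through C5. N7 carries the ethyl group.

What happens to this molecule? The acetyl carbon C5 moves from oxygen to nitrogen. N7-C5 forms and O4-C5 breaks. C1-N7 drops to a single bond and C1-O4 rises to a double bond. All five members make this same shift, and they differ only in the group on N7.

What sits there? The 3-pyridyl member `C[C:5](=O)[O:4]/[C:1](C)=[N:7]/c1cccnc1` has a ring carbon directly on N7, and one ring carbon lies between that atom and the ring nitrogen. The other four have an open-chain carbon on N7. In the ethyl member that carbon bears a methyl group. In the methoxymethyl member `COC/N=C(\C)OC(C)=O` it bears one methoxy group, and in the dimethoxymethyl member `COC(/N=C(\C)OC(C)=O)OC` it bears two. In the (trimethylsilyl)methyl member `CC(=O)O/C(C)=N/C[Si](C)(C)C` it bears a silicon atom.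

What should these groups do to the shift? The forecaster reasoned that the barrier would depend on how nucleophilic N7 is. It reasoned that groups pushing electron density toward N7 would lower the barrier and that groups pulling density away would raise it. The forecaster argued that the silicon atom one carbon away from N7 would release density into the new bond. That should give the (trimethylsilyl)methyl member the lowest barrier. The plain alkyl group of the ethyl member should come next. The forecaster thought that the oxygen of the methoxymethyl group would pull density away and leave N7 a poorer nucleophile than in the ethyl member. The two oxygens of the dimethoxymethyl group should pull harder still. The forecaster expected that the 3-pyridyl ring would draw the nitrogen lone pair into itself and give the highest barrier of the five.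

Before the numbers, one convention: barriers are counted from the reactant at its lowest located minimum; unless something else is named they are given in electronic energy, in the gas phase, at ωB97M-V/def2-TZVP//B3LYP-D3(BJ)/def2-SVP.

So how high are the barriers? The blind forecast that the barriers would rise in the order the (trimethylsilyl)methyl member, the ethyl member, the methoxymethyl member, the dimethoxymethyl member and the 3-pyridyl member does not hold: in rising order of the barrier in electronic energy above the reactant at its lowest located minimum at ωB97M-V/def2-TZVP//B3LYP-D3(BJ)/def2-SVP in the gas phase: the dimethoxymethyl member, 17.4 kcal/mol, and the methoxymethyl member, 18.2 kcal/mol, about the same; the ethyl member, 20.0 kcal/mol, and the 3-pyridyl member, 20.2 kcal/mol, and the (trimethylsilyl)methyl member, 20.3 kcal/mol, about the same. Across the series the calculation puts a range of 2.9 kcal/mol between the lowest and the highest value of the barrier in electronic energy above the reactant at its lowest located minimum at ωB97M-V/def2-TZVP//B3LYP-D3(BJ)/def2-SVP in the gas phase in the series.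

Which quantity moves with these barriers? Start with the reaction energy. In rising order of the reaction energy in electronic energy between the separate, relaxed molecules of the two sides at ωB97M-V/def2-TZVP//B3LYP-D3(BJ)/def2-SVP in the gas phase: the methoxymethyl member, -17.6 kcal/mol, and the ethyl member, -16.6 kcal/mol, about the same; the dimethoxymethyl member, -14.8 kcal/mol, and the (trimethylsilyl)methyl member, -14.2 kcal/mol, about the same; the 3-pyridyl member, -11.8 kcal/mol. Does the reaction energy go along with the barrier here? Among the five members, in three of the four pairs that differ in both, the lower barrier in electronic energy above the reactant at its lowest located minimum at ωB97M-V/def2-TZVP//B3LYP-D3(BJ)/def2-SVP in the gas phase goes with the lower reaction energy between the separate, relaxed molecules of the two sides, in the other one with the higher; in two further pairs the barrier differs though the reaction energy does not.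

Now turn to the transition state itself. For the quantities that come next, by bond order is meant the Wiberg bond order in the IAO basis, by charge the IAO charge, at B3LYP-D3(BJ)/def2-SVP. Where does the saddle point lie on the path? The transition state is central in all five members.

How long is the new bond at that point? In rising order of the length of N7-C5 at the transition state: the (trimethylsilyl)methyl member, 1.86 Å; the ethyl member, 1.90 Å, and the 3-pyridyl member, 1.91 Å, and the dimethoxymethyl member, 1.92 Å, and the methoxymethyl member, 1.92 Å, about the same.

How far have the two bonds moved? Compare an open-chain group with the ring. N7-C5 stands at 38% of its change in bond order at the transition state of the methoxymethyl member, and O4-C5 stands at 45% of its change in bond order. Beside that, N7-C5 stands at 38% of its change in bond order at the transition state of the 3-pyridyl member, and O4-C5 stands at 53% of its change in bond order.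

Finally, take the charge on N7. The calculation places -0.33 e on N7 at the transition state of the dimethoxymethyl member beside -0.34 e on N7 at the transition state of the methoxymethyl member. Next stand -0.28 e on N7 at the transition state of the ethyl member, -0.28 e on N7 at the transition state of the 3-pyridyl member and -0.26 e on N7 at the transition state of the (trimethylsilyl)methyl member. Does the charge on N7 at the transition state go along with the barrier here? Among the five members, in every pair that differs in both, the lower barrier in electronic energy above the reactant at its lowest located minimum at ωB97M-V/def2-TZVP//B3LYP-D3(BJ)/def2-SVP in the gas phase goes with the more negative charge on N7 at the transition state.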